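`O=C(C(F)(F)F)[C@@H:3]1[CH2:1][C@@H:7]2[CH:5]=[CH:2][C@H:10]1[CH:6]=[CH:8]2>>O=C(C(F)(F)F)[CH:3]=[CH2:1].[cH:7]1[cH:5][cH:2][cH:10][cH:6][cH:8]1`

`CC(C)C[C@H:3]1[CH2:1][C@@H:7]2[CH:5]=[CH:2][C@H:10]1[CH:6]=[CH:8]2>>CC(C)C[CH:3]=[CH2:1].[cH:7]1[cH:5][cH:2][cH:10][cH:6][cH:8]1`

The two reactions shown share their class: either one, taken from left to right as drawn, is a retro-Diels-Alder loss of an alkene from a bicyclooctadiene to an arene.

One group is changed between the two structures: the trifluoroacetyl member carries a trifluoroacetyl group on C3, and the isobutyl member carries an isobutyl group on that atom. The left-hand side of each reaction holds one molecule, a bicyclooctadiene. Its bridgehead atoms C7 and C10 are joined by three bridges: one through C1 and C3, with single bonds, one through the double bond C5-C2, and one through the double bond C8-C6. The right-hand side holds two molecules, benzene and an alkene. In both reactions C7-C1 and C10-C3 break, and C3-C1 rises to a double bond, which is the double bond of the alkene. The atoms C7, C5, C2, C10, C6 and C8 make up the benzene ring: C7-C5, C7-C8, C2-C10 and C10-C6 gain double-bond character, and C5-C2 and C6-C8 become ring bonds of benzene. The changed group stands directly on C3, an atom whose bonds change, on both sides. On the left C3 is bonded to C10; on the right it is an alkene carbon. The group is joined to C3 through its carbonyl carbon in the trifluoroacetyl member and through its methylene carbon in the isobutyl member.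

The four reaction energies are computed at B3LYP-D3(BJ)/def2-SVP for the gas phase; reactants and products keep the structures optimised at B3LYP-D3(BJ)/def2-SVP, where their harmonic frequencies are computed as well; reaction energies are ranked with their signs, the more negative being the lower, and not ranked at 1.0 kcal/mol or less apart; one definition serves both members: right-hand side less left-hand side, taken between the separate, relaxed molecules of the two sides; free energy is meant at 298.15 K, with each molecule as an ideal gas at 1 atm; where one molecule becomes two, vibration is traded for the free motion of a further molecule, and the entropy so gained puts the reaction energy in free energy below the electronic one.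

In electronic energy the reaction energy of the trifluoroacetyl member is -5.1 kcal/mol and that of the isobutyl member -6.7 kcal/mol: a difference of 1.6 kcal/mol, and the isobutyl member lies lower.

In free energy, -21.3 kcal/mol is computed as the reaction energy of the trifluoroacetyl member, -23.0 kcal/mol as that of the isobutyl member: a difference of 1.7 kcal/mol, and the isobutyl member lies lower.

Run the isobutyl member's reaction forwards and the trifluoroacetyl member's backwards, on paper: the energy of that exchange is the isobutyl member's reaction energy less the trifluoroacetyl member's.

From electronic energy to free energy, -16.2 kcal/mol is the shift of the trifluoroacetyl member's reaction energy and -16.3 kcal/mol that of the isobutyl member's; the difference between the two changes by 0.1 kcal/mol, from -1.6 kcal/mol to -1.7 kcal/mol.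

From 79 reactions of this class 74 pairs were formed and counted: signs aside, the median is 16.3 kcal/mol for a reaction energy's shift and 0.2 kcal/mol for a difference's change, and 0.7 kcal/mol bounds the change in eight pairs out of ten; for the 34 pairs that can be ranked in electronic energy, the ranking in free energy is the same in 32, reversed in none and too close to call in 2; the pairs counted for the class include this pair.

If a further pair from the class is to be judged, the difference in free energy can be put equal to the one in electronic energy, a rule that is off by 0.7 kcal/mol or less eight times out of ten; of the 34 ranked pairs the ranking survives in 32; for a single reaction energy the median shift is 16.3 kcal/mol: at least twice a difference's 0.2 kcal/mol; agreement between the two settings is counted; the accuracy of the harmonic treatment is a separate matter.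

For this pair the rule is off by 0.1 kcal/mol, a miss within the 0.7 kcal/mol that covers eight pairs in ten; the isobutyl member stays the lower member, in electronic energy and in free energy.

How often such an estimate holds was counted on some computed cases of the class; for further cases it may hold less often.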